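`[N-:2]=[N+:1]=[O:4].CC(=O)OC[CH:6]=[C:8](C)C`

Two methyl groups sit on C8, and one hydrogen and a methylene group carrying an acetate ester sit on C6, in the step `[N-:2]=[N+:1]=[O:4].CC(=O)OC[CH:6]=[C:8](C)C>>CC(=O)OC[C@@H:6]1[O:4][N:1]=[N:2][C:8]1(C)C`. As drawn, from left to right, this step is a 1,3-dipolar cycloaddition of nitrous oxide to an alkene. On the left stand two separate molecules. `[N-:2]=[N+:1]=[O:4]` is a chain of three atoms, with O4 at one end, N2 at the other and N1 between them; as drawn, N1 carries a formal positive charge, N2 a formal negative charge, and both links of the chain are double bonds. `CC(=O)OC[CH:6]=[C:8](C)C` is the acetate ester of an allylic alcohol, and its one carbon-carbon double bond, C6-C8, is the reacting one. On the right stands a single molecule, `CC(=O)OC[C@@H:6]1[O:4][N:1]=[N:2][C:8]1(C)C`, with a five-membered ring made up of C6, O4, N1, N2 and C8. Two bonds form: O4-C6, at the carbon holding the hydrogen, and N2-C8, at the carbon holding the two methyl groups. C6-C8 drops to a single bond, and O4-N1 drops to a single bond. The formal charges on N1 and N2 are absent from the product. C6 is drawn there as a stereocentre with one defined configuration. Both reaction energies are taken between the separate, relaxed molecules of the two sides, the reactant side's energy being taken off the product side's; a single level serves throughout, B3LYP-D3(BJ)/def2-SVP in the gas phase, for geometries and harmonic frequencies too; in this class two molecules become one; each species counts as an ideal gas at 1 atm, 298.15 K. The electronic reaction energy of this step, -8.1 kcal/mol, becomes 6.9 kcal/mol in free energy: the correction amounts to +15.0 kcal/mol. +13.2 kcal/mol is the entropy term by itself: two freely moving molecules have become one, which trades translation and rotation for vibration; zero-point energy and thermal enthalpy make up the other +1.8 kcal/mol of the correction. Across all classes, over 22,021 computed steps in which two molecules become one (none larger than 28 non-hydrogen atoms), the corrections have their median at +18.1 kcal/mol; +16.1 kcal/mol to +19.7 kcal/mol holds four in five; for a step whose class is not counted, that gives: electronic reaction energy plus 18.1 kcal/mol, margin 2.0 kcal/mol. That margin comes from the classes counted, most of them cycloadditions, and does not hold for every class: many steps that join two molecules add only about 15 kcal/mol. In this one class 152 steps are counted: median correction +14.3 kcal/mol, four fifths of them between +13.6 kcal/mol and +15.3 kcal/mol; this step's own correction lies inside that range. The reaction energy in free energy of a further step of this class is estimated by its electronic reaction energy plus 14.3 kcal/mol, the margin being 1.0 kcal/mol, as far as that range reaches from the median; the two margins come from how far the corrections scatter; the error of the level itself is in neither. This step by the coarser rule: 10.0 kcal/mol, against 6.9 kcal/mol from the calculation, a gap of 3.1 kcal/mol, outside that rule's margin of 2.0 kcal/mol. The class's rule, worked likewise: -8.1 kcal/mol plus 14.3 kcal/mol gives 6.2 kcal/mol, 0.7 kcal/mol from the computed 6.9 kcal/mol, inside the class's margin of 1.0 kcal/mol; of the two the class's rule lands nearer.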